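The bonds to break in `c1ccc(-c2ccc([C:6]3=[CH:8][C:2](=[O:4])[C:7](=[O:9])[O:1]3)cc2)nc1>>c1ccc(-c2ccc([C:6]([CH:8]=[C:2]=[O:4])=[O:1])cc2)nc1.[C-:7]#[O+:9]` are O1-C7 and C7-C2, and no new bond has to be made between atoms. Both of these bonds end at C7, the carbonyl carbon that carries O9. The starting material is a five-membered ring of O1, C6, C8, C2 and C7. C2 and C7 are neighbouring carbonyl carbons, with O4 on C2 and O9 on C7, and C7 is joined to the ring oxygen O1, so this part of the ring is a ring ester. C6 and C8 share the ring's one carbon-carbon double bond. C8 carries a hydrogen, and C6 carries a benzene ring, which bears a pyridine ring at the para position, joined through the carbon next to nitrogen.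

Now take C7 out and see what is left. With both of its ring bonds gone, C7 keeps O9 alone, and C7-O9 rises to a triple bond in carbon monoxide, drawn with a formal minus on carbon and a formal plus on oxygen. O1 has lost one of its two bonds, and O1-C6 rises to a double bond, so the ring oxygen ends up as a ketone oxygen on C6. C8-C6 drops to a single bond and C2-C8 rises to a double bond. C2 keeps its double bond to O4, so C8, C2 and O4 make a ketene end with two cumulated double bonds. The ring is gone, and the organic product is an open chain: an aryl ketone with the ketene on C8. The benzene and pyridine rings stay as drawn. One molecule goes in and two come out, and all of these changes belong to the same step, with one saddle point between the ring and the two products. What does it cost to open this ring and lose carbon monoxide?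

No structure was relaxed in a solvent: each number there rests on single points at the gas-phase geometries and is set against the gas phase; energies are electronic, at B3LYP-D3(BJ)/def2-SVP, the barrier counted from the minimum at the reactant end of the path; 0.5 kcal/mol or less counts as about the same. The calculation gives the step a barrier of 28.8 kcal/mol in the gas phase. With the conductor-like model, acetonitrile raises the barrier by 3.4 kcal/mol; toluene raises it by 1.9 kcal/mol. With SMD, acetonitrile raises the barrier by 4.6 kcal/mol; toluene raises it by 3.0 kcal/mol. The two continuum models part most for acetonitrile: SMD gives a barrier 1.2 kcal/mol higher than the conductor-like model. The charges are IAO charges. The labelled atoms are the ring atoms O1, C2, C6, C7 and C8 and the carbonyl oxygens O4 and O9, and the bonds that change at them are O1-C7 and C7-C2, which break, and O1-C6, C7-O9, C2-C8, C8-C6 and O4-C2, whose bond orders change. The labelled atoms bear about as much charge, whatever its sign, at the transition state as at the reactant end of the path. In every 100 steps computed alike whose labelled atoms bear about as much charge, signs aside, at the transition state, acetonitrile in the conductor-like model lowers the barrier in 46, raises it in 18 and leaves it about the same in 36: this step belongs to the 18 with the higher barrier; in SMD acetonitrile raises this step's barrier.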